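On one side stands the dipole `[O-:3][N+:2]#[C:7]Cl`, a nitrile oxide. C7 carries the chlorine, N2 sits in the middle of the chain, and O3 stands at the other end with a formal negative charge. On the other side stands `COC(=O)[C:1]1=[CH:6]CCC1=O`, a five-membered ring with one carbon-carbon double bond between C1 and C6. C1 carries the methoxycarbonyl group and is also bonded to the ring ketone carbon. C6 carries one hydrogen and is bonded to a ring methylene.

Which atoms can pair up? Each end of the dipole can reach each end of the double bond, and this gives a fork. In the methoxycarbonyl-bearing carbon at oxygen path, C7-C6 forms and O3-C1 forms, giving `COC(=O)[C@:1]12[O:3][N:2]=[C:7](Cl)[C@H:6]1CCC2=O`. In the methoxycarbonyl-bearing carbon at carbon path, C7-C1 forms and O3-C6 forms, giving `COC(=O)[C@:1]12C(=O)CC[C@H:6]1[O:3][N:2]=[C:7]2Cl`. Each path forms two bonds, and in each C1-C6 drops to a single bond and N2-C7 drops from a triple to a double bond. Each product has a new five-membered ring fused onto the old one.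

Which pairing should the structures favour? The forecaster mistook C7 for the nucleophilic end of the dipole, which in a nitrile oxide is the oxygen. It reasoned that C6 was the carbon such an end would attack. The forecaster argued that the largest coefficient of the alkene's empty orbital would sit on C6. It thought that the ester and the ketone would take up the negative charge developing at C1. The forecaster judged that C1 already carried two groups and that the small O3 would suit it better than the chlorinated C7. The forecaster expected that the methoxycarbonyl-bearing carbon at oxygen path would have the lower barrier, and that the gap would be a clear one.

What follows is electronic energy at ωB97M-V/def2-TZVP on geometries from B3LYP-D3(BJ)/def2-SVP in the gas phase wherever nothing else is named, with each barrier counted from the separated molecules. The blind forecast that the methoxycarbonyl-bearing carbon at oxygen path would have the lower barrier does not hold: the barrier in electronic energy above the separated molecules at ωB97M-V/def2-TZVP//B3LYP-D3(BJ)/def2-SVP in the gas phase on the methoxycarbonyl-bearing carbon at carbon path, 6.0 kcal/mol, is lower than that on the methoxycarbonyl-bearing carbon at oxygen path, 7.8 kcal/mol. As for the distance between the two paths, the blind forecast of 4.0 kcal/mol for the gap by which the methoxycarbonyl-bearing carbon at oxygen path would lie below the other, both barriers taken in electronic energy above the separated molecules at ωB97M-V/def2-TZVP//B3LYP-D3(BJ)/def2-SVP in the gas phase, came out 5.8 kcal/mol too large.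

What do the two saddle points look like? The bond orders are of Wiberg's kind, in the IAO basis and the charges are IAO charges, at B3LYP-D3(BJ)/def2-SVP. At both, the reacting atoms form a ring of five atoms, and a carbonyl group conjugated with the C1-C6 double bond lies s-cis to that bond. The transition state is early in both paths. One saddle point shows lengths of 2.17 Å for C7-C6 and 2.48 Å for O3-C1 at the transition state of the methoxycarbonyl-bearing carbon at oxygen path. The other shows lengths of 2.30 Å for C7-C1 and 2.21 Å for O3-C6 at the transition state of the methoxycarbonyl-bearing carbon at carbon path.

Which path does the calculation put in front? The methoxycarbonyl-bearing carbon at carbon path is favoured over the methoxycarbonyl-bearing carbon at oxygen path, of the paths computed. Between the two saddle points, the barrier in electronic energy above the separated molecules at ωB97M-V/def2-TZVP//B3LYP-D3(BJ)/def2-SVP in the gas phase of the methoxycarbonyl-bearing carbon at oxygen path lies 1.8 kcal/mol above that of the methoxycarbonyl-bearing carbon at carbon path.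

Which charges do the two ends of the dipole carry at these saddle points? On the oxygen end, the charge on O3 at the transition state of the methoxycarbonyl-bearing carbon at carbon path, -0.30 e, is more negative than that at the transition state of the methoxycarbonyl-bearing carbon at oxygen path, -0.27 e. On the chlorine-bearing end, the charge on C7 at the transition state of the methoxycarbonyl-bearing carbon at carbon path, -0.04 e, and that at the transition state of the methoxycarbonyl-bearing carbon at oxygen path, -0.05 e, are about the same.

How do the two paths compare once the products stand? The reaction energy in electronic energy between the separate, relaxed molecules of the two sides at ωB97M-V/def2-TZVP//B3LYP-D3(BJ)/def2-SVP in the gas phase on the methoxycarbonyl-bearing carbon at carbon path, -54.7 kcal/mol, is lower than that on the methoxycarbonyl-bearing carbon at oxygen path, -53.6 kcal/mol.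

How far does the gap between the barriers hang on the method? The barrier in electronic energy above the separated molecules at B3LYP-D3(BJ)/def2-SVP in the gas phase on the methoxycarbonyl-bearing carbon at carbon path, 1.1 kcal/mol, and that on the methoxycarbonyl-bearing carbon at oxygen path, 1.9 kcal/mol, are about the same.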